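To the forecaster, the two structures suggested a ring closure in a single event. It pictured the three-atom unit of one molecule adding across the triple bond of the other. The reaction as drawn is `CCC(=O)[N-:8][N+:3](C)=[CH2:6].Br[C:5]#[CH:4]>>CCC(=O)[N:8]1[N:3](C)[CH2:6][CH:4]=[C:5]1Br`. Two bonds form, C6-C4 and N8-C5, and the product `CCC(=O)[N:8]1[C:5](Br)=[CH:4][CH2:6][N:3]1C` holds a five-membered ring. For naming the two molecules, partner A is `[CH2:6]=[N+:3](C)[N-:8]C(=O)CC`, which bears N3, C6 and N8, and partner B is `[CH:4]#[C:5]Br`, which bears C4 and C5.

How high would the climb be? The forecaster reasoned that the propanoyl group on N8 draws density away from the anionic nitrogen, and it reasoned that this steadies the molecule and leaves it a reluctant partner. The forecaster judged the bromine on C5 to make the alkyne only a moderate reaction partner. With neither side strongly activated, the barrier was expected to be of middling height for additions of this kind.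

How long would the two new bonds be at the saddle point? The forecaster thought that the carbon-carbon contact joins two open, unencumbered centres and should be the tighter of the two. The nitrogen-carbon contact was expected to be somewhat longer, since the forecaster pictured it flanked by the acyl group and the bromine. The forecaster also argued that a bond from nitrogen to a halogen-bearing carbon would come a little later.

Where on the way from reactants to product would the saddle point sit? The forecaster inferred from its own bond lengths that the alkyne would be only partly bent. It concluded that the transition state should be central.

Now to the computed structure, beginning with the carbon-carbon contact. The optimised saddle point has C6-C4 measuring 2.21 Å at the transition state, against C6-C4 measuring 1.51 Å at the product end of the path. The blind forecast of 2.25 Å for C6-C4 at the transition state was 0.04 Å too long, which counts as a hit.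

The next question is the contact from nitrogen to the bromine-bearing carbon. Here the saddle point shows N8-C5 measuring 2.49 Å, and the closed ring has N8-C5 measuring 1.41 Å at the product end of the path. On this second distance, the blind forecast of 2.38 Å for N8-C5 at the transition state was 0.11 Å too short, which counts as a hit.

What moves at the saddle point? The structure carries a single imaginary frequency of 372i cm-1. Within that motion, of the stretching of the two forming bonds in the imaginary mode, C6-C4 makes up 71%, and of the stretching of the two forming bonds in the imaginary mode, N8-C5 makes up 29%. As for the course beyond the saddle point, along the path N8-C5 lags behind C6-C4, and the path runs in one stage.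

What does it cost to bring the two molecules into this shape? A convention is needed before any energy is named: what follows is electronic energy at ωB97M-V/def2-TZVP on geometries from B3LYP-D3(BJ)/def2-SVP in the gas phase wherever nothing else is named, with each barrier counted from the separated molecules. Splitting the climb into its parts, the 10.4 kcal/mol of electronic energy to distort partner A, the 10.7 kcal/mol of electronic energy to distort partner B and the electronic interaction energy of -14.6 kcal/mol between them add up to the barrier of 6.5 kcal/mol in electronic energy above the separated molecules at B3LYP-D3(BJ)/def2-SVP in the gas phase. Between the two molecules, the electronic distortion energy of partner A at B3LYP-D3(BJ)/def2-SVP in the gas phase, 10.4 kcal/mol, and that of partner B, 10.7 kcal/mol, are about the same.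

How does the surrounding medium bear on the climb? In the calculation, going from the gas phase to a conductor-like polarizable continuum model of acetonitrile at B3LYP-D3(BJ)/def2-SVP, in electronic energy, raises the barrier, counted from the separated molecules, by 1.6 kcal/mol. With the other treatment of the same solvent, going from the gas phase to the SMD (solvation model based on density) continuum model of acetonitrile at B3LYP-D3(BJ)/def2-SVP, in electronic energy, moves the barrier, counted from the separated molecules, by 0.5 kcal/mol, which counts as about the same.

How high is the climb itself? The closure of the ring comes with a reaction energy of -64.9 kcal/mol in electronic energy between the separate, relaxed molecules of the two sides at ωB97M-V/def2-TZVP//B3LYP-D3(BJ)/def2-SVP in the gas phase. Going through the methods one by one on the same geometries, keeping the structures of the saddle point and of the minima on both sides as B3LYP-D3(BJ)/def2-SVP gave them, the barrier in electronic energy above the separated molecules in the gas phase is 6.5 kcal/mol at B3LYP-D3(BJ)/def2-SVP, 5.3 kcal/mol at B3LYP-D3(BJ)/6-31G(d), 8.9 kcal/mol at M06-2X/6-31G(d), 11.9 kcal/mol at M06-2X/def2-TZVP and 10.9 kcal/mol at ωB97M-V/def2-TZVP. The blind forecast of 16.5 kcal/mol for the barrier in electronic energy above the separated molecules at ωB97M-V/def2-TZVP//B3LYP-D3(BJ)/def2-SVP in the gas phase was 5.6 kcal/mol too high.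

How far have the bonds come at the saddle point? A word on definitions is due here: charges are IAO charges and bond orders are Wiberg bond orders in the IAO basis, at B3LYP-D3(BJ)/def2-SVP. For the carbon-carbon bond, C6-C4 has made 31% of its change in bond order at the transition state; for the nitrogen-carbon bond, N8-C5 has made 17% of its change in bond order. The triple bond of partner B appears as C4-C5 with a bond order of 2.54, and the methylene end of partner A as C6-N3 with a bond order of 1.42. The flow of charge between the molecules is also computed: partner A has given up 0.07 e of charge at the transition state. Over both new bonds, on average the two forming bonds stand at 24% of their change in bond order at the transition state. Regarding the place of the saddle point along the way, the blind forecast that the transition state would be central does not hold: this is an early transition state.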